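Bromine sits on one reacting carbon, and an amino nitrogen bearing an ethyl and a methyl group sits on the other, as the step is drawn: `Br[C:7]#[N+:4][O-:8].CCN(C)[C:6]#[N:5]>>CCN(C)[c:6]1[o:8][n:4][c:7](Br)[n:5]1`. The step drawn here, read from left to right, is a 1,3-dipolar cycloaddition of a nitrile oxide to a nitrile.

The nitrile oxide is `Br[C:7]#[N+:4][O-:8]`. Its reacting chain runs C7, N4, O8: C7 carries the bromine and is joined to N4 by a triple bond, N4 bears the formal positive charge, and O8, the terminal atom, bears the formal negative charge. The nitrile is `CCN(C)[C:6]#[N:5]`. Here C6 is joined to N5 by a triple bond and bears the amino nitrogen on its other side, while N5 is terminal and carries no substituent.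

Two bonds form between the molecules. C7-N5 joins the bromine-bearing carbon to the nitrile nitrogen, and O8-C6 joins the oxygen of the nitrile oxide to the carbon that bears the amino group. Each of the two triple bonds is affected: in a valence drawing of the new ring, C7-N4 drops to a double bond and N5-C6 drops to a double bond. The bond from C7 to bromine and the bond from C6 to the amino nitrogen are drawn alike on both sides of the arrow.

The product, `CCN(C)[c:6]1[o:8][n:4][c:7](Br)[n:5]1`, is neutral and holds a new ring of five atoms, running C6, O8, N4, C7, N5, with bromine on C7 and the ethyl(methyl)amino group on C6.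

Geometries from B3LYP-D3(BJ)/def2-SVP; on them electronic energies in the gas phase, barriers from the separated molecules. The barrier of this step: 7.0 kcal/mol at B3LYP-D3(BJ)/def2-SVP; 9.0 kcal/mol at B3LYP-D3(BJ)/def2-TZVP; the move, +2.0 kcal/mol. In its class, 32 steps computed alike, the same change comes to +2.8 kcal/mol in the median and to between +1.9 kcal/mol and +3.6 kcal/mol in eight of ten: this step lies inside that span. In eight of ten or more of these steps the class's median, added to the barrier at B3LYP-D3(BJ)/def2-SVP, gave the barrier at B3LYP-D3(BJ)/def2-TZVP to within 0.9 kcal/mol: on a next step of the class computed alike allow for that much. On this step itself 7.0 kcal/mol with the median added gives 9.8 kcal/mol, 0.8 kcal/mol from the 9.0 kcal/mol at B3LYP-D3(BJ)/def2-TZVP: within that allowance; taken as it is, the barrier at B3LYP-D3(BJ)/def2-SVP misses that at B3LYP-D3(BJ)/def2-TZVP by 2.0 kcal/mol; this step is itself among the 32 steps counted.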